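Let us put the step on the board: `O=[C:5]([N:8]=[N+:9]=[N-:1])[C:2]1(c2ccccc2)CC1>>[N:1]#[N:9].O=[C:5]=[N:8][C:2]1(c2ccccc2)CC1`. The forecaster pictured a single motion here: dinitrogen would depart and a carbon group would slide onto nitrogen as it left. The step drawn here, read from left to right, is a Curtius rearrangement.

Let us read the drawing slowly. C5 is the carbonyl carbon. It is bonded to the oxygen, to C2 and to N8, and N8 opens a chain of three nitrogens that runs on through N9 to N1. The molecule also holds a three-membered carbon ring, and one ring carbon bears a phenyl group. That ring carbon is C2. Across the arrow C2-N8 forms, C2-C5 breaks, N8-N9 breaks, C5-N8 rises to a double bond and N9-N1 rises to a triple bond.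

The forecaster reasoned that C2 should be a good migrating group. It argued that a tertiary carbon in a small ring should donate well into an electron-poor N8. The forecaster thought the phenyl ring should stabilize partial positive character on C2 during the shift. The carbonyl oxygen was thought to push electron density toward C5 as C2-C5 loosened. The forecaster concluded that these effects should lower the barrier somewhat against an unsubstituted alkyl group, and it guessed a single figure for that barrier.

For the geometry the forecaster expected dinitrogen loss to run slightly ahead of migration. The forecaster pictured C2 bridging between C5 and N8 at the transition state. The forecaster guessed a distance for N8-N9 and another for C2-N8. It reasoned that a breaking bond so far along and a forming bond only partly developed should go with a balanced saddle point, and it concluded that the transition state would be central rather than early or late.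

Now we turn to the calculation. What follows is electronic energy at PBE0-D3(BJ)/def2-TZVP on geometries from B3LYP-D3(BJ)/def2-SVP in the gas phase wherever nothing else is named, with each barrier counted from the minimum at the reactant end of the path. Over the whole step we have a -43.5 kcal/mol reaction energy in electronic energy between the minima at the two ends of the path at PBE0-D3(BJ)/def2-TZVP//B3LYP-D3(BJ)/def2-SVP in the gas phase. The calculation locates a saddle point with a single imaginary frequency of 570i cm-1. To get across, the molecule faces a barrier in electronic energy above the minimum at the reactant end of the path at PBE0-D3(BJ)/def2-TZVP//B3LYP-D3(BJ)/def2-SVP in the gas phase that comes to 36.4 kcal/mol. The blind forecast of 26.0 kcal/mol for the barrier in electronic energy above the minimum at the reactant end of the path at PBE0-D3(BJ)/def2-TZVP//B3LYP-D3(BJ)/def2-SVP in the gas phase came out 10.4 kcal/mol too low.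

Next we look at the new bond. The product carries a C2-N8 distance of 1.43 Å at the product end of the path. The optimised saddle point has a C2-N8 distance of 2.17 Å at the transition state. The forecast of 2.05 Å for C2-N8 came out 0.12 Å too short, which counts as a hit.

On the nitrogen side of the shift, the molecule starts with an N8-N9 distance of 1.24 Å at the reactant end of the path. At the saddle point we read an N8-N9 distance of 1.77 Å at the transition state. The forecast of 1.60 Å for N8-N9 came out 0.17 Å too short.

The third changing bond on our board appears with a C2-C5 distance of 1.50 Å at the reactant end of the path and a C2-C5 distance of 1.58 Å at the transition state.

Let us now write the electrons beside those distances. Charges are IAO charges and bond orders are Wiberg bond orders in the IAO basis, at B3LYP-D3(BJ)/def2-SVP. On the middle nitrogen of the chain we find a charge of 0.36 e on N9 at the reactant end of the path and a charge of 0.15 e on N9 at the transition state. The computed saddle point has N8-N9 with a bond order of 0.51 and C2-N8 with a bond order of 0.16. Beside them stand C5-N8 with a bond order of 1.43 and N9-N1 with a bond order of 2.86. The bond order of C2-C5 at the transition state, 0.77, is larger than that of N8-N9, 0.51.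

How does the motion itself divide among the bonds? N8-N9 makes up 72% of the stretching of the three forming and breaking bonds in the imaginary mode, and C2-N8 makes up 25% of the stretching of the three forming and breaking bonds in the imaginary mode. C2-C5 makes up 3% of the stretching of the three forming and breaking bonds in the imaginary mode.

How far along the path does the saddle point stand? N8-N9 has made 65% of its change in bond order at the transition state, while C2-N8 has made 15% of its change in bond order. C2-C5 has made 23% of its change in bond order. Along the path C2-N8 lags behind N8-N9, and along the path C2-C5 lags behind N8-N9. On average the three forming and breaking bonds stand at 34% of their change in bond order at the transition state. The blind forecast that the transition state would be central does not hold: the saddle point is early. On the same geometries the more reliable ωB97M-V/def2-TZVP gives this step a barrier of 29.3 kcal/mol and a reaction energy of -52.9 kcal/mol.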